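`CC1(C)C([C:4](c2cn(CCO)c3ccccc23)=[O:6])C1(C)C.[IrH+:1]<-1<-2<-3<-4<-5(<-[cH]6[cH]1[cH-]4[cH]2[cH]63)[O:7]CC[NH:3]5C`

The organic partner is a ketone with carbonyl carbon C4 and oxygen O6; C4 carries a tetramethylcyclopropyl group and an indole ring whose nitrogen bears a hydroxyethyl group, and this ketone is held against an iridium complex: `CC1(C)C([C:4](c2cn(CCO)c3ccccc23)=[O:6])C1(C)C.[IrH+:1]<-1<-2<-3<-4<-5(<-[cH]6[cH]1[cH-]4[cH]2[cH]63)[O:7]CC[NH:3]5C>>CC1(C)C([C@H:4](c2cn(CCO)c3ccccc23)[OH:6])C1(C)C.[Ir+:1]<-1<-2<-3<-45([N:3](C)CC[O:7]5)<-[cH-]5[cH]1[cH]4[cH]3[cH]52`. The step is a transfer of two hydrogens, one from iridium and one from nitrogen, to a carbonyl group. Ir1 carries the hydride H1, and N3, which also bears a methyl group, carries the proton H3. In the drawing C4-H1 and O6-H3 form while Ir1-H1 and N3-H3 break. The neural network potential OrbMol v2 produced both energies and geometries. The ligands on Ir1 at the start include cyclopentadienyl and an amino alkoxide. The charges drawn on the metal and on its ring cancel, and the complex is neutral. The two molecules make up one complex at the start and at the end. In the arrangement computed, the aromatic ring on C4 faces the ring ligand of Ir1.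

The forecaster saw the drawing, the kind of step, the method and a note on the starting form, but no number. The forecaster read the hydride H1 and the acidic proton H3 as partners in a concerted outer-sphere transfer through a ring, with the hydride leading and H3 following as O6 gained negative charge. It judged C4 a poor electrophile, since the electron-rich indole donates strongly into the carbonyl and lends it amide-like character, and it expected the tetramethylcyclopropyl group to hinder approach. Against that it weighed a strongly donating hydride, helped by the alkoxide on iridium, and some stacking between the aromatic ring and the cyclopentadienyl ring. It also reasoned that a hydrogen bond from N3-H3 to O6, already present at the start, would raise the apparent barrier only a little, and it settled on a middling barrier. It expected an uphill step, as the carbonyl gives up its conjugation with the indole and the metal ends as an unsaturated amido alkoxide centre, with part of the cost won back through the new carbon-hydrogen and oxygen-hydrogen bonds, hydrogen bonding of the alcohol and donation from nitrogen into the metal. It concluded that an uphill step on a deactivated carbonyl called for a fairly late saddle point, with C4-H1 well shortened but still long and the hydrogen still substantially attached to the heavy metal.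

The ring of moving atoms runs from Ir1 through H1, C4, O6 and H3 to N3, which is bonded back to Ir1. At the saddle point the hydride lies nearer to carbon than to the metal but still bridges both, and the proton is on the move. Ir1-H1 is 1.59 Å at the start and 1.86 Å at the saddle, and N3-H3 goes from 1.02 Å at the start to 1.23 Å at the saddle. C4-H1 goes from 1.23 Å at the saddle to 1.10 Å at the end, and O6-H3 is 0.98 Å at the end. The saddle-point length of O6-H3 is left out, as the method fixes it less well. On C4-H1 at the transition state the forecaster named 1.50 Å, which is 0.27 Å too long, and the forecast of 1.74 Å for Ir1-H1 in the transition state was 0.12 Å too short. The heavy atoms follow. O6-C4 is 1.23 Å at the start, 1.34 Å in the transition structure and 1.42 Å at the end. Ir1-N3 is 2.15 Å at the start, 2.08 Å in the transition structure and 1.95 Å at the end, and at the start Ir1-O7 is 2.05 Å, at the saddle point 2.00 Å, at the end 1.96 Å. The angle Ir1-H1-C4 measures 149° at the saddle point, and the angle N3-H3-O6 measures 169° in the transition structure.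

Turn now to the energies. OrbMol v2 imitates ωB97M-V/def2-TZVPD; a small network trained at this level on like steps corrected its electronic energies. Zero-point energy is not part of the electronic energies, and a hydrogen moves in this step. Gas-phase electronic energy is meant, measured from the first minimum. The step has an activation barrier of 25.4 kcal/mol. Just one starting arrangement and conformer of the partners was followed. The end lies 11.2 kcal/mol above the start, leaving a barrier that comes to 14.2 kcal/mol for the way back. For the barrier the guess stood at 13.0 kcal/mol, 12.4 kcal/mol too low. The guess for the end minus the start, 6.0 kcal/mol, proved 5.2 kcal/mol too low.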